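`COC(=O)[N-:3][N+:4](C)=[CH2:6].NC(=O)[CH:5]=[CH2:1]>>COC(=O)[N:3]1[N:4](C)[CH2:6][C@@H:5](C(N)=O)[CH2:1]1`

As drawn, from left to right, this step is a 1,3-dipolar cycloaddition of an azomethine imine to an alkene.

On the left side, the dipole has its formal charges on two neighbouring nitrogen atoms. N3 holds the negative charge and bears a methoxycarbonyl group, whose carbonyl carbon is bonded directly to this reacting nitrogen. N4 holds the positive charge, bears a methyl group and is double-bonded to C6, a methylene end with two hydrogens and no other group. The alkene partner has its carbamoyl group on C5, which also holds one hydrogen, while C1 is a methylene end with two hydrogens. Reading across the arrow, two bonds form. C6-C5 is the new carbon-carbon bond, and it joins the methylene end of the dipole to the alkene carbon that holds the carbamoyl group. N3-C1 is the new carbon-nitrogen bond, and it joins the carbamate nitrogen to the methylene end of the alkene. C6-N4 drops to a single bond, and C5-C1 drops to a single bond. The formal charges on N3 and N4 are gone on the right side. The right side is one uncharged molecule, a five-membered ring of two nitrogen atoms and three carbon atoms. C5 is drawn there as a stereocentre with a defined configuration.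

A single level serves throughout, B3LYP-D3(BJ)/def2-SVP in the gas phase, for geometries and harmonic frequencies too; in this class two molecules become one; both reaction energies are differences between the separate, relaxed molecules of the two sides, product side less reactant side; each species counts as an ideal gas at 1 atm, 298.15 K. The electronic reaction energy of this step, -51.1 kcal/mol, becomes -32.8 kcal/mol in free energy: the correction amounts to +18.3 kcal/mol. +14.3 kcal/mol is the entropy term by itself: two freely moving molecules have become one, which trades translation and rotation for vibration; beside the entropy term stands +4.0 kcal/mol of zero-point energy and thermal enthalpy. For the 22,021 computed steps of whatever class in which two molecules become one, the largest with 28 non-hydrogen atoms, the correction has a median of +18.1 kcal/mol, and four in five lie between +16.1 kcal/mol and +19.7 kcal/mol; a step of an unknown class can go by this: add 18.1 kcal/mol to its electronic reaction energy, give or take 2.0 kcal/mol. The margin is too narrow for some kinds of joining, though, whose correction is only about 15 kcal/mol. For the 238 steps counted in this class alone the correction has a median of +18.7 kcal/mol and spans +17.7 kcal/mol to +19.7 kcal/mol in four cases of five; this step's own correction lies inside that range. On a further step of the class the estimate of the reaction energy in free energy is its electronic reaction energy plus 18.7 kcal/mol, give or take 1.0 kcal/mol, as far as that range reaches from the median; the margins told here describe the correction's spread, not the reaction energy's accuracy. For this step the count of molecules alone leads to -33.0 kcal/mol, the calculation to -32.8 kcal/mol: a gap of 0.2 kcal/mol, inside the count's margin of 2.0 kcal/mol. The class's rule, worked likewise: -51.1 kcal/mol plus 18.7 kcal/mol gives -32.4 kcal/mol, 0.4 kcal/mol from the computed -32.8 kcal/mol, inside the class's margin of 1.0 kcal/mol; of the two the rule by the count of molecules lands nearer.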